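The forecaster saw the structures of the step and the bonds that change: `Cc1ccc(cc1C)-c1cnc2ccc[n:2]c2c1.[Br:5][CH2:6]c1ccc(cc1)F>>c1(c(C)ccc(c1)-c1cc2c(ccc[n+:2]2[CH2:6]c2ccc(cc2)F)nc1)C.[Br-:5]`. What it could not see was any number of the calculation. In the reactants N2 is a ring nitrogen of the substrate, and C6 is the methylene carbon of the fluorobenzyl bromide, bonded to Br5. In the products N2 carries a positive formal charge and is bonded to C6, and Br5 is a bromide anion. Two bonds change: N2-C6 forms and C6-Br5 breaks.

As drawn, the step is a halide displacement at carbon by the ring nitrogen of a pyridine-type ring.

From these structures alone, what could a careful reader say? The forecaster reasoned that only the attraction between the two partners would stabilise the growing separation of charge. It expected the benzylic position to help, and it expected bromide to help as a good leaving group. The forecaster thought the para fluorine would have little net effect. It reasoned that the second ring nitrogen would withdraw electron density and make N2 a moderately weak nucleophile. The dimethylphenyl group was expected to give only slight compensation. The forecaster expected C6-Br5 to be stretched at the transition state, and it expected N2-C6 to be clearly longer there than the final bond. It then guessed a value for the barrier and a length for each of the two changing bonds.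

Before any height can be named, the terms have to be fixed. The neural network potential OrbMol v2 gave the coordinates and energies. Gas-phase free energy (Grimme's treatment of low modes, 1 atm and 298 K) is meant, counted from the complex of the two partners, save where noted.

What has to be known first is how high the barrier stands. This step has a barrier that comes to 34.2 kcal/mol. The blind forecast of 23.0 kcal/mol for the barrier lies 11.2 kcal/mol under the calculated value. The path started from one starting conformer.

The shape of the transition state comes next, and its numbers need a definition. The charges and the Wiberg bond orders were computed with GFN2-xTB. Where does the charge sit at this saddle point? Between the partners, the substrate has given up charge at the saddle point, and the fluorobenzyl bromide has taken up charge at the transition state.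

How far have the two bonds changed? The saddle point shows a bond order of 0.42 for N2-C6 at the saddle beside a bond order of 0.40 for C6-Br5.

Those are orders, and the lengths are a separate question. Take the breaking bond. The calculation finds a C6-Br5 distance of 1.96 Å at the start of the path and C6-Br5 measuring 2.61 Å at the transition state. The guess of 2.57 Å for C6-Br5 is 0.04 Å shorter than the calculated value.

The bond left to ask about is N2-C6. The optimised structures give N2-C6 at 1.49 Å at the end of the path and N2-C6 measuring 1.93 Å at the saddle. The forecast of 2.03 Å for N2-C6 is 0.10 Å longer than the calculated value. The potential approximates ωB97M-V in def2-TZVPD.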